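I get one drawn reaction, and I start from it: `C[Si](C)(C)[C:1]1=[CH:6][C:4](=O)[C@H:5]1C#N>>C[Si](C)(C)/[C:1]([CH:6]=[C:4]=O)=[CH:5]\C#N`. The forecaster thought that opening this four-membered ring would bring relief.

I check the drawing myself before going on. The ring holds four carbons: C1, C6, C4 and C5. C1 carries the trimethylsilyl group. C4 carries the carbonyl oxygen. C5 carries the cyano group and one hydrogen, and C6 carries one hydrogen. On the right of the arrow there is no ring. Nothing enters and nothing leaves, and each group stays on its own carbon. I do the bookkeeping one bond at a time. C4-C5 breaks. C4-C6 rises to a double bond, which gives C4 double bonds to both C6 and the oxygen. C1-C5 rises to a double bond. C6-C1 drops to a single bond. That is one bond broken and three bonds that change their order, and I commit to that count.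

As drawn, from left to right, this step is an electrocyclic ring opening of a cyclobutenone to a vinylketene.

Now the climb, as the forecaster pictured it. The forecaster reasoned from a cyclobutenone with no substituents. It judged that the trimethylsilyl group on C1 would change little. It expected the cyano group on C5 to conjugate with the breaking bond at the transition state. That conjugation should bring the barrier down somewhat from that of the bare ring.

Then the shape of the path. The forecaster assumed that the relief of opening the ring would be opposed by the loss of the carbonyl in favour of a ketene. It concluded that the two ends should lie close in energy. The transition state should then stand near the middle of the path. The forecaster reasoned that C4-C5 should stretch well past a normal single bond there. That bond should still be far from broken at that point.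

I leave the forecast there and go to the calculation. Geometry comes first, energies come afterwards.

The transition state has a single imaginary frequency of 542i cm-1. The path runs in one stage. I look at the bond that breaks. The optimised structures give a C4-C5 distance of 1.59 Å at the reactant end of the path and a C4-C5 distance of 2.11 Å at the transition state. The forecast of 2.12 Å for C4-C5 came out 0.01 Å too long, which counts as a hit.

Lengths are done, so I turn to bond character. By bond order is meant the Wiberg bond order in the IAO basis, by charge the IAO charge, at B3LYP-D3(BJ)/def2-SVP. I take the four changing bonds at one point of the path. The bond that breaks stands at a bond order of 0.40 for C4-C5 at the transition state. Beside it comes a bond order of 1.28 for C4-C6. At C1 I find a bond order of 1.21 for C1-C5 and a bond order of 1.50 for C6-C1.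

I also want the two carbons of the breaking bond, each read at two points of the path. On the carbonyl carbon I read a charge of 0.39 e on C4 at the reactant end of the path and a charge of 0.41 e on C4 at the transition state. On the carbon with the cyano group I read a charge of -0.20 e on C5 at the reactant end of the path and a charge of -0.29 e on C5 at the transition state.

How far has the breaking bond come? C4-C5 stands at 57% of its change in bond order. The blind forecast that the transition state would be central holds: the transition state is central.

Energies remain, and I fix their terms now. Unless something else is named, an energy here is an electronic energy with zero-point energy at M06-2X/def2-TZVP on geometries from B3LYP-D3(BJ)/def2-SVP in the gas phase, and a barrier is counted from the minimum at the reactant end of the path. The overall balance of the step is a reaction energy of -7.7 kcal/mol in electronic energy with zero-point energy between the minima at the two ends of the path at M06-2X/def2-TZVP//B3LYP-D3(BJ)/def2-SVP in the gas phase. At this level the step runs further downhill than the forecaster expected when it placed the two ends close in energy.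

Next I ask what surroundings do to the climb. Going from the gas phase to a conductor-like polarizable continuum model of toluene at B3LYP-D3(BJ)/def2-SVP, in electronic energy, moves the barrier, counted from the minimum at the reactant end of the path, by 0.5 kcal/mol, which counts as about the same. Next, going from the gas phase to a conductor-like polarizable continuum model of acetonitrile at B3LYP-D3(BJ)/def2-SVP, in electronic energy, moves the barrier, counted from the minimum at the reactant end of the path, by 0.8 kcal/mol, which counts as about the same. Finally, going from the gas phase to the SMD (solvation model based on density) continuum model of acetonitrile at B3LYP-D3(BJ)/def2-SVP, in electronic energy, raises the barrier, counted from the minimum at the reactant end of the path, by 1.3 kcal/mol.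

Then the height of the climb itself. On the geometries optimised at B3LYP-D3(BJ)/def2-SVP, the saddle point's and those of the minima on both sides, the barrier in electronic energy with zero-point energy above the minimum at the reactant end of the path in the gas phase comes to 16.4 kcal/mol at B3LYP-D3(BJ)/def2-SVP, 16.8 kcal/mol at B3LYP-D3(BJ)/6-31G(d), 20.7 kcal/mol at M06-2X/6-31G(d), 18.3 kcal/mol at PBE0-D3(BJ)/def2-TZVP and 19.6 kcal/mol at M06-2X/def2-TZVP. The blind forecast of 27.0 kcal/mol for the barrier in electronic energy with zero-point energy above the minimum at the reactant end of the path at M06-2X/def2-TZVP//B3LYP-D3(BJ)/def2-SVP in the gas phase came out 7.4 kcal/mol too high.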